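Here is the step on the board, and I want you to read it as a forecaster would: `C(/C(=C/[CH:5]=[CH:7]/C(=O)N1CCOCC1)C)CC=C(C)C.[cH:2]1[cH:4][cH:6]o[cH:8]1>>[C@H:7]1([C@H:8]2[CH:2]=[CH:4][C@H:6](O2)[C@H:5]1/C=C(/CCC=C(C)C)C)C(=O)N1CCOCC1`. The forecaster thought that the furan would act as the four-carbon partner and that C5-C7 would act as the two-carbon partner. This is a Diels-Alder reaction. The forecaster saw the structures, the changing bonds, the method and the questions, and no number.

What can you read off the drawing yourself? Two bonds form, C5-C6 and C7-C8. In the furan, C6 and C8 both sit next to the ring oxygen. In the substrate, C5 carries the alkenyl chain and C7 carries the morpholine amide. In the product, C5-C7 becomes a single bond and C4-C2 becomes a double bond.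

What does that suggest about the climb? The forecaster reasoned that the furan would be a poor partner because the reaction would sacrifice the stabilisation of its ring. It judged the alkene to be only weakly activated because nitrogen donation into the carbonyl group would reduce the pull of the amide. It reasoned that the alkenyl group on C5 would hinder attack at that carbon and that the extended conjugation of the substrate would be lost. The forecaster concluded that all of this would push the barrier up.

And the forming bonds? The forecaster reasoned that the amide would polarise the alkene and make C5 its electrophilic end. It expected C6 to attack that carbon, so C5-C6 should be the shorter forming bond and C7-C8 the longer. It judged that the alkenyl group on C5 and the twisted amide would moderate that gap. It also reasoned that the poor thermodynamics of furan additions would shorten both forming bonds.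

Now you turn to the calculation. Both energies and geometries were obtained with a neural network potential named OrbMol v2. The potential stands in for ωB97M-V with def2-TZVPD. Geometries and energies both include a correction from a small network trained on similar steps at the potential's target DFT level. Gas-phase electronic energy is meant, measured from the complex of both partners.

How high is the climb? The step faces a 28.6 kcal/mol barrier. The blind forecast of 25.0 kcal/mol for the barrier lay 3.6 kcal/mol too low. Over the step as drawn, you get a -4.0 kcal/mol reaction energy, from start to end of the path. The start is one located arrangement of the partners, in one conformer, which need not be the lowest.

What do the bonds look like at the transition state? GFN2-xTB yielded charges and Wiberg bond orders. Around the furan ring you find a C6-C4 bond order of 1.29 in the transition state, a C4-C2 bond order of 1.57 and a C2-C8 bond order of 1.30. The bond between the two alkene carbons shows a C5-C7 bond order of 1.38. The two forming bonds carry a C5-C6 bond order of 0.38 and a C7-C8 bond order of 0.36.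

What about distances? In the product, the new bonds measure a C5-C6 distance of 1.56 Å in the path's last minimum and a C7-C8 distance of 1.57 Å at the product end of the path. For the bond at C5, the computation yields C5-C6 measuring 2.06 Å at the saddle point. The forecast of 2.12 Å for C5-C6 turned out 0.06 Å too long. For the bond at C7, you read a C7-C8 distance of 2.13 Å at the transition state. The forecast of 2.38 Å for C7-C8 ended up 0.25 Å too long. The carbonyl group on the alkene lies away from the diene (exo), and the other approach is not told here.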